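The bonds I have to make in `C=C/[CH:5]=[N+:6](/C)[O-:1].C/[CH:2]=[CH:3]/C>>C=C[C@@H:5]1[N:6](C)[O:1][C@H:3](C)[C@H:2]1C` are C5-C2 and O1-C3. Those two bonds form, and nothing has to come apart entirely. C5-N6 drops to a single bond and C2-C3 drops to a single bond. N6 carries a formal plus charge and O1 a formal minus charge at the start, and both atoms are neutral in the product. That product is a five-membered ring running O1, N6, C5, C2, C3. C5 keeps its vinyl group, N6 keeps its methyl group, and C2 and C3 carry one methyl group each. The step drawn here, read from left to right, is a 1,3-dipolar cycloaddition of a nitrone to an alkene.

Before I plan around a step like this, I want to know how high the pass between the two sides is. The saddle point and the minima on both sides were optimised at B3LYP-D3(BJ)/def2-SVP, and at the saddle point the reacting atoms form a ring of five atoms: C5, C2, C3, O1 and N6. Every other level here is a single-point energy on those geometries. A barrier I carry into a plan is always a barrier at some level, and two questions stay open. What barrier does each level give? And how far apart do the levels put it?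

A word on the energies: the setting, unless another is named: electronic energy, B3LYP-D3(BJ)/def2-SVP, the gas phase, with a barrier measured from the separated molecules. The starting figure is a barrier that comes to 13.2 kcal/mol above the separated molecules, in electronic energy at B3LYP-D3(BJ)/def2-SVP in the gas phase. Another functional on the same basis set gives a barrier that comes to 12.0 kcal/mol above the separated molecules, in electronic energy at PBE0-D3(BJ)/def2-SVP//B3LYP-D3(BJ)/def2-SVP in the gas phase. A level with another functional and another basis set gives a barrier that comes to 17.2 kcal/mol above the separated molecules, in electronic energy at ωB97M-V/def2-TZVP//B3LYP-D3(BJ)/def2-SVP in the gas phase. The remaining level, on that same second basis set, gives a barrier that comes to 19.7 kcal/mol above the separated molecules, in electronic energy at ωB97X-D/def2-TZVP//B3LYP-D3(BJ)/def2-SVP in the gas phase.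

Now the far end of the path, the ring product against the two starting molecules. In the same order, the levels begin with a -24.3 kcal/mol reaction energy between the separate, relaxed molecules of the two sides, in electronic energy at B3LYP-D3(BJ)/def2-SVP in the gas phase. Next comes a -31.0 kcal/mol reaction energy between the separate, relaxed molecules of the two sides, in electronic energy at PBE0-D3(BJ)/def2-SVP//B3LYP-D3(BJ)/def2-SVP in the gas phase. Then comes a -30.7 kcal/mol reaction energy between the separate, relaxed molecules of the two sides, in electronic energy at ωB97M-V/def2-TZVP//B3LYP-D3(BJ)/def2-SVP in the gas phase. The list closes with a -26.5 kcal/mol reaction energy between the separate, relaxed molecules of the two sides, in electronic energy at ωB97X-D/def2-TZVP//B3LYP-D3(BJ)/def2-SVP in the gas phase.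

Back to the barrier, and to the distance of each level from the one that found the geometries. Take the level on the same basis set: with B3LYP-D3(BJ)/def2-SVP as the reference, PBE0-D3(BJ)/def2-SVP//B3LYP-D3(BJ)/def2-SVP gives a barrier, counted from the separated molecules, that is 1.2 kcal/mol lower, in electronic energy in the gas phase. Then the first of the two on the second basis set: with B3LYP-D3(BJ)/def2-SVP as the reference, ωB97M-V/def2-TZVP//B3LYP-D3(BJ)/def2-SVP gives a barrier, counted from the separated molecules, that is 4.0 kcal/mol higher, in electronic energy in the gas phase. And the second of them: with B3LYP-D3(BJ)/def2-SVP as the reference, ωB97X-D/def2-TZVP//B3LYP-D3(BJ)/def2-SVP gives a barrier, counted from the separated molecules, that is 6.5 kcal/mol higher, in electronic energy in the gas phase.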